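Reading the drawing for what sits where: `C[Si](C)(C)/[CH:3]=[CH:9]/[CH2:6][O:7][C:5](C(Cl)(Cl)Cl)=[NH:2]>>C[Si](C)(C)[C@H:3]([CH:9]=[CH2:6])[NH:2][C:5](C(Cl)(Cl)Cl)=[O:7]`. C3 carries the trimethylsilyl group and one hydrogen, and its double bond, drawn (E), runs to C9, which has one hydrogen of its own. C6 is a methylene joined to C9 and to O7. From O7 the chain goes on to C5, which carries the trichloromethyl group and a double bond to N2, and N2 has one hydrogen. The reactant is a single open chain with no formal charges.

One step turns it into the product, and the reacting atoms N2, C3, C9, C6, O7 and C5 form a ring of six atoms at the chair-shaped saddle point. N2-C3 forms, joining the two ends of the chain, and O7-C6 breaks. C5-O7 rises to a double bond and N2-C5 drops to a single bond. At the other end, C6-C9 rises to a double bond and C9-C3 drops to a single bond. The product is an amide: C3 now bears N2 and a vinyl group and is a stereocentre as drawn, and C5 is a carbonyl carbon with O7 as its oxygen.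

This reaction's class has a card (the numbers of one class's reactions, counted together), which rests on 33 reactions of our own computing; each is, as drawn, a [3,3]-sigmatropic rearrangement of an allylic imidate to an amide (the Overman type); without exception they start from an allyl trifluoroacetimidate with a group on the middle carbon, or an (E) or (Z) group on the far end carbon of the allyl part, or an allyl trichloroacetimidate with an (E) group on the far end carbon of the allyl part; where a reaction has more than one path, the card counts the one that passes through a chair-shaped saddle point. Measured from the minimum at the reactant end of the path, every barrier here is an electronic energy at ωB97M-V/def2-TZVP//B3LYP-D3(BJ)/def2-SVP in the gas phase. The barriers on the card centre on a median of 34.1 kcal/mol and, for eight of ten, stay between 27.9 kcal/mol and 38.6 kcal/mol. On its own members, one left out at a time, the card's estimate errs by 3.8 kcal/mol on the mean and stays within two kcal/mol for 33% of them. For this reaction, left out of the count, the card says 33.8 kcal/mol. Computed, this reaction's barrier comes to 35.0 kcal/mol. That lies inside the span of the card's middle eight tenths. By 1.2 kcal/mol the estimate is too low: a miss smaller than the card's mean error, 3.8 kcal/mol. At the saddle point, for N2-C3 the card's middle eight tenths run from 2.18 Å to 2.26 Å, the card's estimate is 2.22 Å, the calculated length 2.25 Å; for O7-C6 the card's middle eight tenths run from 1.96 Å to 2.05 Å, the card's estimate is 2.01 Å, the calculated length 2.01 Å.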